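Look at the starting ether, `[CH2:1]=[CH:4][CH2:11][O:7][c:8]1[cH:10]ccc([N+](=O)[O-])c1`, before you think about any energy. O7 joins the ring carbon C8 to an allyl chain, C11 next to the oxygen, then C4, then the terminal C1. C10 is the ring carbon beside C8 and carries a hydrogen; a nitro group sits on the ring carbon opposite C10. What has to happen to reach `[CH2:11]=[CH:4][CH2:1][C@@H:10]1C=CC([N+](=O)[O-])=C[C:8]1=[O:7]`? C10-C1 forms and O7-C11 breaks. C8-O7 rises to a double bond, C11-C4 rises to a double bond, and C4-C1 drops to a single bond. The six reacting atoms close a ring at the saddle point, here in the boat shape.

What would you expect from the drawings alone? A forecaster reasoned that the nitro group should pull electron density away from the ring carbon that has to attack the allyl end, and so should push the barrier up compared with an unsubstituted aryl ether. It also expected the boat to cost extra against a chair, through eclipsing and poorer overlap. For the reaction energy it thought that giving up the benzene ring's stabilisation should be roughly paid back by the new carbonyl and the new carbon-carbon bond, and that the nitro group, conjugated with the dienone, should keep the step mildly energy-releasing.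

Now a convention is needed: energies are given in electronic energy at M06-2X/def2-TZVP//B3LYP-D3(BJ)/def2-SVP in the gas phase, unless something else is named, and a barrier is counted from the minimum at the reactant end of the path. At the saddle point this gives a barrier of 46.9 kcal/mol. On the height, the forecast of 37.0 kcal/mol for the barrier came out 9.9 kcal/mol too low. And the far end of the path? There, the blind forecast of -3.0 kcal/mol for the reaction energy between the minima at the two ends of the path at M06-2X/def2-TZVP came out 20.2 kcal/mol too low.

Is that the only barrier you can quote? Start with the vibrational energy that a molecule keeps even at absolute zero: going from electronic energy to electronic energy with zero-point energy lowers the barrier by 1.9 kcal/mol. Add the thermal energy content, and going from electronic energy to enthalpy lowers the barrier by 2.1 kcal/mol. Bring in the entropy, with every vibration treated as a harmonic oscillator, and you have a barrier of 45.8 kcal/mol in free energy (harmonic, 1 atm) above the minimum at the reactant end of the path at M06-2X/def2-TZVP//B3LYP-D3(BJ)/def2-SVP in the gas phase. You may instead blend each vibration's entropy between an oscillator's and a free rotor's, the softer the vibration the more rotor; then going from electronic energy to free energy (low modes after Grimme, 1 atm) lowers the barrier by 1.4 kcal/mol. Change the standard state to a fixed concentration, and the harmonic treatment yields a barrier of 45.8 kcal/mol in free energy (harmonic, 1 M) above the minimum at the reactant end of the path at M06-2X/def2-TZVP//B3LYP-D3(BJ)/def2-SVP in the gas phase.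

The last choice is the level of theory, with the geometry kept as it is: the same saddle point gives a barrier in electronic energy of 38.5 kcal/mol at B3LYP-D3(BJ)/def2-SVP, 36.5 kcal/mol at B3LYP-D3(BJ)/def2-TZVP, 42.2 kcal/mol at PBE0-D3(BJ)/def2-SVP and 46.9 kcal/mol at M06-2X/def2-TZVP.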